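`CC(C)/[C:3](=[C:1](\C)[O:7][C:8](C)=O)[C:2](C(F)(F)F)=[O:5]`

A: O5-C8 and O7-C8 are the two bonds to watch in `CC(C)/[C:3](=[C:1](\C)[O:7][C:8](C)=O)[C:2](C(F)(F)F)=[O:5]>>CC(C)/[C:3]([C:1](C)=[O:7])=[C:2](\C(F)(F)F)[O:5][C:8](C)=O`. O5-C8 forms and O7-C8 breaks.

B: So the acetyl group changes from one oxygen atom to another?

A: Yes. C8 is the carbonyl carbon of that acetyl group, and it keeps its methyl group and its own doubly bonded oxygen throughout. In the reactant C8 is bonded to O7, and O7 is bonded to C1.

B: Where is O5 in the drawing?

A: O5 is a ketone oxygen, doubly bonded to C2, and C2 carries the trifluoromethyl group. C1 carries a methyl group and is doubly bonded to C3. C3 carries the isopropyl group and links C1 to C2.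

B: So the chain from O7 to O5 runs through C1, C3 and C2. What happens along that chain when the acetyl group changes ends?

A: The double bonds shift along it. C1-O7 rises to a double bond and C3-C1 drops to a single bond. C2-C3 rises to a double bond and O5-C2 drops to a single bond.

B: Which gives what as the product?

A: The product is `C[C:8](=O)[O:5]/[C:2](=[C:3](\[C:1](C)=[O:7])C(C)C)C(F)(F)F`, with a methyl ketone at C1 and an enol acetate at O5.

B: So each side of the arrow has one ketone and one enol acetate. The ketone carbon bears the trifluoromethyl group on the left and the methyl group on the right. How high is the step?

A: Each number in a solvent rests on single points at the gas-phase geometries, in electronic energy at B3LYP-D3(BJ)/def2-SVP, and is set against the gas phase; the barrier is counted from the minimum at the reactant end of the path; up to 0.5 kcal/mol counts as about the same. For this transfer of C8 the calculation gives a barrier of 14.0 kcal/mol in the gas phase.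

B: In acetonitrile the conductor-like model raises the barrier by 0.1 kcal/mol and SMD lowers it by 0.3 kcal/mol: both count as about the same as in the gas phase.

A: In toluene the conductor-like model raises the barrier by 0.1 kcal/mol and SMD lowers it by 0.3 kcal/mol: both count as about the same as in the gas phase.

B: Acetonitrile and toluene leave the barrier about where the other does, 0.0 kcal/mol apart, both in the conductor-like model.

A: The charges are IAO charges.

B: The labelled atoms are C8, the two oxygen atoms O5 and O7, and the three chain carbons C1, C2 and C3, and the bonds that change at them are O5-C8, O7-C8, C2-C3, C1-O7, O5-C2 and C3-C1.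

A: The labelled atoms bear 0.13 e more charge, whatever its sign, at the transition state than at the reactant end of the path. Take 100 steps computed alike whose labelled atoms bear over 0.10 e more charge, signs aside, at the transition state: acetonitrile in the conductor-like model lowers the barrier in 62 of them, leaves it about the same in 21 and raises it in 17; this step is among the 21 with about the same barrier; in SMD acetonitrile leaves this step's barrier about the same.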